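How close can someone come to the barrier and the transition state of this step with nothing but the structures to go on?

Let us begin with what the forecaster could see, and what it could not. It had the reaction as drawn, the bonds that change, and the level and medium of the calculation. It had no energy, no length and no bond order. The drawing is this: `N#C[C:5]#[C:8][CH2:3][S:6][CH:2]=[CH2:4]>>N#C[C:5]([CH2:4][CH:2]=[S:6])=[C:8]=[CH2:3]`.

The step drawn here, read from left to right, is a propargyl Claisen-type [3,3]-sigmatropic rearrangement to an allene.

Read the left side slowly. S6 links a vinyl group, C2 and C4, to the methylene carbon C3. C3 is joined to C8, and C8 is triple-bonded to C5, which carries the cyano group. On the right, C5 is bonded to C4 and stands in an allene with C8 and C3, while S6 is doubly bonded to C2. So C4-C5 forms and S6-C3 breaks. In the same step, C2-S6 rises to a double bond, C4-C2 drops to a single bond, C8-C5 drops from a triple to a double bond and C3-C8 rises to a double bond. The reacting atoms C4, C2, S6, C3, C8 and C5 form a ring of six atoms at the transition state.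

The forecaster reasoned that the two bond changes would run through one cyclic transition state. The forecaster reasoned that the cyano group would make C5 a good electrophilic end (a mistake, since that group makes the far alkyne carbon, C8, the electrophilic one), while the sulfur lone pair would push density onto C4. On the forecaster's premise, that polarization should favour early growth of the C4-C5 bond, so it should be somewhat shorter at the transition state than in an unsubstituted case. The forecaster expected S6-C3 to be only partly stretched at that point. It thought that sulfur bonds would be cheap to stretch. The forecaster judged that the weak carbon-sulfur bond would lower the barrier, that forming the allene would raise it slightly, and that the cyano group would lower it again. The forecaster expected a firm value for the barrier, a firm length for each of the two bonds, and a transition state midway between reactant and product.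

Now the calculation, one item at a time. The optimised saddle point has a single imaginary frequency of 420i cm-1. C4-C5 makes up 73% of the stretching of the two forming and breaking bonds in the imaginary mode, and S6-C3 makes up 27% of the stretching of the two forming and breaking bonds in the imaginary mode.

The geometry comes next. For the bond that forms, the computed structures have C4-C5 at 1.53 Å at the product end of the path and C4-C5 at 2.11 Å at the transition state. The forecast of 2.25 Å for C4-C5 came out 0.14 Å too long, which counts as a hit. For the bond that breaks, the computed path runs from S6-C3 at 1.84 Å at the reactant end of the path to S6-C3 at 2.32 Å at the transition state. The forecast of 2.45 Å for S6-C3 came out 0.13 Å too long, which counts as a hit.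

Lengths are one measure, and bond orders are another. The bond orders are of Wiberg's kind, in the IAO basis and the charges are IAO charges, at B3LYP-D3(BJ)/def2-SVP. The two bonds in question show a bond order of 0.38 for C4-C5 at the transition state and a bond order of 0.45 for S6-C3. Along the remaining links of the ring, the calculation has a bond order of 1.42 for C2-S6 and a bond order of 1.49 for C3-C8. Beside them stand a bond order of 1.49 for C4-C2 and a bond order of 2.20 for C8-C5. C4-C5 has made 40% of its change in bond order, and S6-C3 has made 53% of its change in bond order. On average the two forming and breaking bonds stand at 46% of their change in bond order. As for where the saddle stands on the path, the blind forecast that the transition state would be central holds: the saddle point is central.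

Last comes the energy. The level is ωB97M-V/def2-TZVP//B3LYP-D3(BJ)/def2-SVP in the gas phase, the energies are given in electronic energy and a barrier is counted from the minimum at the reactant end of the path, unless something else is named. The step as a whole comes with a -4.6 kcal/mol reaction energy between the minima at the two ends of the path, in electronic energy at ωB97M-V/def2-TZVP//B3LYP-D3(BJ)/def2-SVP in the gas phase. To get across, the molecule has to pass a barrier that comes to 28.0 kcal/mol above the minimum at the reactant end of the path, in electronic energy at ωB97M-V/def2-TZVP//B3LYP-D3(BJ)/def2-SVP in the gas phase. The blind forecast of 27.0 kcal/mol for the barrier in electronic energy above the minimum at the reactant end of the path at ωB97M-V/def2-TZVP//B3LYP-D3(BJ)/def2-SVP in the gas phase came out 1.0 kcal/mol too low, which counts as a hit.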